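`[CH:6]#[N+:1][CH2-:3].COC(=O)c1ccc([C:2]#[C:8]C)cc1`

Could you walk me through the bonds C6-C2 and C3-C8 that have to be made in `[CH:6]#[N+:1][CH2-:3].COC(=O)c1ccc([C:2]#[C:8]C)cc1>>COC(=O)c1ccc([C:2]2=[C:8](C)[CH2:3][N:1]=[CH:6]2)cc1`, and tell me whether any bond has to be broken?

The step drawn here, read from left to right, is a 1,3-dipolar cycloaddition of a nitrile ylide to an alkyne.

Two bonds form, C6-C2 and C3-C8, and the drawing breaks none. Start with the ylide, a chain of three heavy atoms. C6 carries one hydrogen and a triple bond to N1. N1 bears the formal positive charge and is singly bonded to C3. C3 is a methylene end with the formal negative charge. Now the alkyne, whose triple bond joins C2 and C8. C2 is attached to a benzene ring, and a methyl ester group stands para to C2 on that ring. C8 carries a methyl group. The new bonds pair the atoms this way: C6, the end with one hydrogen, joins the aryl-bearing C2, and C3, the methylene end, joins the methyl-bearing C8. C2-C8 is drawn as a double bond in the product. The triple bond from C6 to the nitrogen is drawn there as a double bond as well. The formal charges on N1 and C3 are gone from the product, which is neutral at every atom. The product is a ring of five atoms, in the order C2, C8, C3, N1, C6, with C6 bonded back to C2.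

Barriers are told in electronic energy, at B3LYP-D3(BJ)/def2-SVP; the zero of every barrier is the separated molecules; a solvent model enters by single points alone, on the geometries optimised in the gas phase. This step's barrier stands at 8.9 kcal/mol in the gas phase and at 9.7 kcal/mol in a conductor-like polarizable continuum model of toluene: a change of +0.8 kcal/mol. With 305 steps of this class counted, the median of the shifts is +1.0 kcal/mol, and +0.6 kcal/mol to +1.4 kcal/mol is the span of eight in ten; this step, itself counted, lies within that span. Where a further step of this class comes in, the barrier in the gas phase plus 1.0 kcal/mol serves as the estimate of the one in the conductor-like model of toluene, the margin being 0.4 kcal/mol, the farthest that the span runs from its median; the margin tells how well the one medium's barrier can stand in for the other's, nothing on the continuum model's accuracy. Carried out on this step, the rule gives 8.9 kcal/mol plus 1.0 kcal/mol, that is 9.9 kcal/mol, while the conductor-like model of toluene gives 9.7 kcal/mol, so that 0.2 kcal/mol lies between the two, inside the margin; without the 1.0 kcal/mol of the rule the gap is 0.8 kcal/mol.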